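`C[C@@H:4]([OH:5])[CH:6](N)N`

C4 carries a methyl group, a hydroxyl group and one hydrogen, and its fourth bond goes to C6. C6 in turn carries two amino groups and one hydrogen. The oxygen of the hydroxyl group is O5, and the hydrogen on it is H5. The reactant `C[C@@H](O)C(N)N` is a chain of three carbons with oxygen on the middle one and two nitrogens on an end one.

What does the reaction do to these atoms? As drawn it is `C[C@@H:4]([OH:5])[CH:6](N)N>>N[CH2:6]N.C[CH:4]=[O:5]`. The two products are `N[CH2:6]N`, which holds C6 with its two amino groups, and `C[CH:4]=[O:5]`, which holds C4, O5 and the methyl group. C4 keeps its methyl group and its hydrogen, and C6 keeps its two amino groups and its hydrogen.

Which bonds change? C6-H5 forms, O5-H5 breaks and C6-C4 breaks. C4-O5 rises to a double bond. H5 goes from O5 to C6. The reacting atoms O5, H5, C6 and C4 form a ring of four atoms at the transition state.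

How costly should such a step be? The forecaster reasoned that a hydrogen shift across so small a ring should be expensive. It thought the overlap of orbitals for the moving hydrogen would be poor. It expected the carbonyl bond to form only once the carbon-carbon bond had stretched. It reasoned that the methyl group and the two amino groups would change this cost only slightly, so the barrier should stay high.

In what order should the bonds move, and where should the transition state sit? The forecaster expected the heavy-atom bond to loosen first. It reasoned that C6-C4 would loosen before C6-H5 could form. Only then should O5-H5 lengthen and C6-H5 form. It pictured a central transition state, with the carbon-carbon bond stretched and the hydrogen between oxygen and carbon. The path should run in one stage through one transition state, with no intermediate on the way.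

Now to the calculation. Barriers are counted from the minimum at the reactant end of the path; unless something else is named they are given in electronic energy, in the gas phase, at B3LYP-D3(BJ)/def2-SVP. The bond orders are of Wiberg's kind, in the IAO basis.

The place to look on the climb is H5 and the carbon-carbon bond. What lengths and bond orders do C6-H5, O5-H5 and C6-C4 have there? At 25% of the stretch of the path in which the bonds change the electronic energy at B3LYP-D3(BJ)/def2-SVP in the gas phase is 90.6 kcal/mol above the minimum at the reactant end of the path, with C6-H5 at 1.48 Å (bond order 0.19), O5-H5 at 1.27 Å (0.32), C6-C4 at 2.02 Å (0.44).

Where does the transition state lie on this stretch? The transition state comes at 27% of the stretch of the path in which the bonds change. As for its place, the blind forecast that the transition state would be central holds: judged by how far the bond changes have come, the transition state is central.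

How high is the pass? The calculation gives a barrier of 91.0 kcal/mol in electronic energy above the minimum at the reactant end of the path at B3LYP-D3(BJ)/def2-SVP in the gas phase. Beside it stands a barrier of 94.1 kcal/mol in electronic energy above the minimum at the reactant end of the path at ωB97M-V/def2-TZVP//B3LYP-D3(BJ)/def2-SVP in the gas phase. For the height, the blind forecast of 60.0 kcal/mol for the barrier in electronic energy above the minimum at the reactant end of the path at B3LYP-D3(BJ)/def2-SVP in the gas phase lies 31.0 kcal/mol under the calculated value.

Do the bonds change together or one after the other? Each of the three bonds has its own midpoint to look at. O5-H5 is half changed at 23% of the stretch of the path in which the bonds change; C6-C4 is half changed at 24% of that stretch; C6-H5 is half changed at 36% of that stretch. At the transition state, C6-H5 is less advanced than C6-C4, and at the transition state, C6-H5 is less advanced than O5-H5. For the sequence, the blind forecast that C6-C4 would change before C6-H5 along the path has the numbers leaning its way: they put C6-C4 ahead, though not by enough on every measure for a firm call. The forecast that the path would run in one stage holds: along the path the bonds change in one stage.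

Further along, what is there to see at C6, at O5 and between the two carbons? At 96% of the stretch of the path in which the bonds change the electronic energy at B3LYP-D3(BJ)/def2-SVP in the gas phase is 35.2 kcal/mol above the minimum at the reactant end of the path, with C6-H5 at 1.06 Å (bond order 0.82), O5-H5 at 2.01 Å (0.00), C6-C4 at 2.56 Å (0.03). At 96% of that stretch the path is not yet at its end: the energy there lies 26.9 kcal/mol above the minimum at the product end of the path. The reaction has a reaction energy of 8.3 kcal/mol in electronic energy between the minima at the two ends of the path at B3LYP-D3(BJ)/def2-SVP in the gas phase.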